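`COC(=O)[CH:6]=[N+:1]=[N-:9].CCC[C:2]#[C:3]C`

The bonds to make are C6-C3 and N9-C2, in `COC(=O)[CH:6]=[N+:1]=[N-:9].CCC[C:2]#[C:3]C>>CCC[C:2]1=[C:3](C)[C@H:6](C(=O)OC)[N:1]=[N:9]1`. The step drawn here, read from left to right, is a 1,3-dipolar cycloaddition of a diazo compound to an alkyne. Reading the drawing the way I read any reaction scheme, C6 carries the ester group and a hydrogen, C2 carries the propyl chain, and C3 carries the methyl group. Nothing has to come apart outright: C6-N1 drops to a single bond, and C3-C2 drops to a double bond. In the product, C2, C3, C6, N1 and N9 make up a ring of five atoms.

The saddle point and the minima on both sides were optimised at B3LYP-D3(BJ)/def2-SVP, and at the saddle point the reacting atoms form a ring of five atoms. Every other level here is a single point on those structures. As someone planning this reaction, I have three questions. How high is the barrier? How much energy comes out? And how far do those two numbers differ from level to level while the structures stay put?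

What follows is electronic energy at B3LYP-D3(BJ)/def2-SVP in the gas phase, with each barrier counted from the separated molecules, wherever nothing else is named. For this pair of molecules the calculation finds a barrier of 16.2 kcal/mol in electronic energy above the separated molecules at B3LYP-D3(BJ)/def2-SVP in the gas phase. The whole reaction comes with a -46.4 kcal/mol reaction energy in electronic energy between the separate, relaxed molecules of the two sides at B3LYP-D3(BJ)/def2-SVP in the gas phase.

Now the single points, taken name by name. The opening one, B3LYP/def2-SVP, brings a barrier of 25.4 kcal/mol in electronic energy above the separated molecules at B3LYP/def2-SVP//B3LYP-D3(BJ)/def2-SVP in the gas phase. Its figure for the whole reaction is a -37.2 kcal/mol reaction energy in electronic energy between the separate, relaxed molecules of the two sides at B3LYP/def2-SVP//B3LYP-D3(BJ)/def2-SVP in the gas phase. In electronic energy in the gas phase, the change from B3LYP-D3(BJ)/def2-SVP to B3LYP/def2-SVP//B3LYP-D3(BJ)/def2-SVP raises the barrier, counted from the separated molecules, by 9.2 kcal/mol.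

What happens to these numbers when the basis set changes? The calculation at B3LYP/6-31G(d) brings a barrier of 23.9 kcal/mol in electronic energy above the separated molecules at B3LYP/6-31G(d)//B3LYP-D3(BJ)/def2-SVP in the gas phase. For the whole reaction it brings a -40.6 kcal/mol reaction energy in electronic energy between the separate, relaxed molecules of the two sides at B3LYP/6-31G(d)//B3LYP-D3(BJ)/def2-SVP in the gas phase. In electronic energy in the gas phase, the change from B3LYP-D3(BJ)/def2-SVP to B3LYP/6-31G(d)//B3LYP-D3(BJ)/def2-SVP raises the barrier, counted from the separated molecules, by 7.7 kcal/mol.

The same basis set carries the next name, which brings a barrier of 19.2 kcal/mol in electronic energy above the separated molecules at M06-2X/6-31G(d)//B3LYP-D3(BJ)/def2-SVP in the gas phase. The whole reaction there comes with a -50.8 kcal/mol reaction energy in electronic energy between the separate, relaxed molecules of the two sides at M06-2X/6-31G(d)//B3LYP-D3(BJ)/def2-SVP in the gas phase. In electronic energy in the gas phase, the change from B3LYP-D3(BJ)/def2-SVP to M06-2X/6-31G(d)//B3LYP-D3(BJ)/def2-SVP raises the barrier, counted from the separated molecules, by 3.0 kcal/mol.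

Two levels remain, and they share a basis set. The first of the pair brings a barrier of 19.1 kcal/mol in electronic energy above the separated molecules at PBE0-D3(BJ)/def2-TZVP//B3LYP-D3(BJ)/def2-SVP in the gas phase. Its whole reaction comes with a -50.0 kcal/mol reaction energy in electronic energy between the separate, relaxed molecules of the two sides at PBE0-D3(BJ)/def2-TZVP//B3LYP-D3(BJ)/def2-SVP in the gas phase. In electronic energy in the gas phase, the change from B3LYP-D3(BJ)/def2-SVP to PBE0-D3(BJ)/def2-TZVP//B3LYP-D3(BJ)/def2-SVP raises the barrier, counted from the separated molecules, by 2.9 kcal/mol.

The second of the pair brings a barrier of 21.1 kcal/mol in electronic energy above the separated molecules at ωB97M-V/def2-TZVP//B3LYP-D3(BJ)/def2-SVP in the gas phase. Its whole reaction comes with a -48.8 kcal/mol reaction energy in electronic energy between the separate, relaxed molecules of the two sides at ωB97M-V/def2-TZVP//B3LYP-D3(BJ)/def2-SVP in the gas phase. In electronic energy in the gas phase, the change from B3LYP-D3(BJ)/def2-SVP to ωB97M-V/def2-TZVP//B3LYP-D3(BJ)/def2-SVP raises the barrier, counted from the separated molecules, by 4.9 kcal/mol.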